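`CCc1c([C:3](CC)=[O:4])nnc2nccn12.[RuH:5]<-1<-2<-3<-4<-5<-6(<-[cH]7[cH]5[cH]1[cH]4[cH]3[cH]27)[N](S(=O)(=O)c1ccc(cc1)C)CC[NH2:1]6`

The chelate ring on Ru5 and the fused aromatic rings with their ethyl group come through intact, and that is where my answer to your question, what actually moves here, begins. Here is the step: `CCc1c([C:3](CC)=[O:4])nnc2nccn12.[RuH:5]<-1<-2<-3<-4<-5<-6(<-[cH]7[cH]5[cH]1[cH]4[cH]3[cH]27)[N](S(=O)(=O)c1ccc(cc1)C)CC[NH2:1]6>>CCc1c([C@@H:3](CC)[OH:4])nnc2nccn12.[Ru:5]1<-2<-3<-4<-5<-6([N](S(c7ccc(cc7)C)(=O)=O)CC[NH:1]1)<-[cH]1[cH]2[cH]6[cH]3[cH]4[cH]51`, a ruthenium hydride and an ethyl ketone going over to a ruthenium amide and a secondary alcohol. What happens here is a transfer of two hydrogens, one from ruthenium and one from nitrogen, to a carbonyl group. The ligands of Ru5 at the start include benzene and a tosylated ethylenediamine. Behind both energies and geometries stands a neural network potential, OrbMol v2. Now look at the moving part: H5 sits on Ru5, H1 sits on N1, and C3-O4 is the carbonyl that takes them both. As the drawing has it, C3-H5 and O4-H1 form, and Ru5-H5 and N1-H1 break. This is one step of the cycle, from a complex taken as formed. The drawing leaves some things open, and you can ask them yourself. Do the two partners stay together or drift apart? How far has each hydrogen travelled at the saddle point? Do the hydrogens cross in one stretch, or does the path pause between them? Which side of the ketone meets the metal? And what does the whole step cost? Take them in turn. At the start and at the end the two drawn molecules make up one complex. No bond lengths are given for the start and the end, as too few were checked. At the top of the path, the numbers tell the story. At the transition state Ru5-H5 reads 2.02 Å, and C3-H5 stands at 1.20 Å at the saddle. N1-H1 is 1.14 Å at the transition state, and O4-H1 is 1.39 Å at the saddle. The hydride still bridges metal and carbon at the saddle point, nearer to carbon, while the proton is on the move. O4-C3 is 1.33 Å at the saddle point, and Ru5-N1 is 2.09 Å in the transition state. The angle Ru5-H5-C3 is 147° at the transition state, and the angle N1-H1-O4 is 168° in the transition structure. The path runs through to the alcohol, and it is less sure that no ion pair, with the hydride alone moved, lies on the way behind a saddle point of its own. The aromatic ring on C3 faces the ring ligand of Ru5, and the opposite arrangement was not computed. OrbMol v2 was fitted to ωB97M-V/def2-TZVPD; a small network trained at that level on like steps corrected the electronic energies. The electronic energies contain no zero-point energy, and a hydrogen moves in this step. The measure is gas-phase electronic energy, from the starting minimum. This step has a barrier that comes to 12.3 kcal/mol. A single arrangement and conformer of the partners was followed, and a lower one may exist. Counted from the start, the final form is 3.5 kcal/mol lower.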